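`Cl[C:2]([CH:4]=[CH2:8])=[CH2:5].CC/[CH:1]=[N:9]/C`

C2 series, notes for later. The group that varies sits directly on C2, the inner diene carbon next to the terminus C5. On the other side of C2 comes C4, then the second terminus C8. The partner is the same imine every time, `CC/[CH:1]=[N:9]/C`, with an ethyl group on C1 and a methyl group on N9.

Chloro member as the template: `Cl[C:2]([CH:4]=[CH2:8])=[CH2:5].CC/[CH:1]=[N:9]/C>>CC[C@@H:1]1[CH2:5][C:2](Cl)=[CH:4][CH2:8][N:9]1C`.

The other dienes are drawn the same way, only the group on C2 changes: methoxy `C=CC(=C)OC`, fluoro `C=CC(=C)F`, methyl `C=CC(=C)C`, bromo `C=CC(=C)Br`, formyl `C=CC(=C)C=O`. The chloro diene itself is `C=CC(=C)Cl`.

What all six share: C5-C1 forms and C8-N9 forms. Going by the drawing, C1-N9 drops to a single bond, C5-C2 drops to a single bond, C4-C8 drops to a single bond, and C2-C4 rises to a double bond. At the transition state the reacting atoms form a ring of six atoms. The drawn product is a six-membered ring containing N9, and the varied group stays on C2.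

Sorting by the atom attached to C2 gives three groups. Chloro, fluoro and bromo put a halogen there. Methoxy puts an oxygen there. Methyl and formyl both put a carbon there, in methyl a carbon with three hydrogens, in formyl a carbon doubly bonded to oxygen.

Now the forecast, made from the structures. The forecaster reasoned that the imine would be the electron-poor partner, with C1 as its electrophilic site. It reasoned that a group on C2 would feed density mainly into C5, the carbon expected to attack C1. The forecaster judged that methoxy would be the strongest pi donor of the six and would give the lowest barrier. Methyl should come next, with weaker donation. Chloro should come after methyl, because its lone pairs should overlap better with the diene carbon than those of bromo. Bromo should then come next, and fluoro should stand above both, because fluorine should withdraw hardest. The forecaster expected that formyl would give the highest barrier, because it would pull density out of the diene and set an electrophilic C5 against an electrophilic C1.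

Before any energy, the convention for these notes: unless the sentence names something else, read every energy as electronic energy at ωB97M-V/def2-TZVP on geometries from B3LYP-D3(BJ)/def2-SVP in the gas phase and every barrier as measured from the separated molecules. Each member's transition state is the endo one; the exo paths are not compared here.

The blind forecast that the barriers would rise in the order the methoxy member, the methyl member, the chloro member, the bromo member, the fluoro member and the formyl member does not hold: in rising order of the barrier in electronic energy above the separated molecules at ωB97M-V/def2-TZVP//B3LYP-D3(BJ)/def2-SVP in the gas phase: the formyl member, 24.2 kcal/mol; the bromo member, 25.3 kcal/mol, and the chloro member, 25.5 kcal/mol, and the fluoro member, 25.9 kcal/mol, about the same; the methyl member, 27.5 kcal/mol, and the methoxy member, 27.8 kcal/mol, about the same. The spread over the six members comes to a range of 3.6 kcal/mol between the lowest and the highest value of the barrier in electronic energy above the separated molecules at ωB97M-V/def2-TZVP//B3LYP-D3(BJ)/def2-SVP in the gas phase in the series.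

What else changes from member to member? Take the whole step, from separate molecules to product: in rising order of the reaction energy in electronic energy between the separate, relaxed molecules of the two sides at ωB97M-V/def2-TZVP//B3LYP-D3(BJ)/def2-SVP in the gas phase: the formyl member, -36.7 kcal/mol; the bromo member, -34.0 kcal/mol, and the chloro member, -33.7 kcal/mol, about the same; the fluoro member, -32.6 kcal/mol, and the methoxy member, -32.5 kcal/mol, and the methyl member, -32.3 kcal/mol, about the same.

Does the reaction energy go along with the barrier here?

Among the six members, in every pair that differs in both, the lower barrier in electronic energy above the separated molecules at ωB97M-V/def2-TZVP//B3LYP-D3(BJ)/def2-SVP in the gas phase goes with the lower reaction energy between the separate, relaxed molecules of the two sides; in two further pairs the barrier differs though the reaction energy does not.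

Next up, the geometry at the saddle point: in rising order of the length of C8-N9 at the transition state: the bromo member, 2.02 Å, and the chloro member, 2.03 Å, and the fluoro member, 2.03 Å, and the methyl member, 2.05 Å, about the same; the formyl member, 2.10 Å, and the methoxy member, 2.12 Å, about the same.

And the C8-N9 distance at the transition state, does it go with the barrier?

Among the six members, in four of the seven pairs that differ in both, the lower barrier in electronic energy above the separated molecules at ωB97M-V/def2-TZVP//B3LYP-D3(BJ)/def2-SVP in the gas phase goes with the longer C8-N9 distance at the transition state, in the other three with the shorter: the two do not go one way together; in four further pairs the barrier differs though that distance does not.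

By bond order is meant the Wiberg bond order in the IAO basis, at B3LYP-D3(BJ)/def2-SVP.

How far have the forming bonds come in each member? For methoxy, on average the two forming bonds stand at 38% of their change in bond order at the transition state of the methoxy member, and at the transition state of the methoxy member, C5-C1 and C8-N9 are about equally far along. Its saddle point also has a synchronicity of 1.00 at the transition state of the methoxy member, and the transition state of the methoxy member is early.

Turning to formyl, on average the two forming bonds stand at 38% of their change in bond order at the transition state of the formyl member, and C8-N9 and C5-C1 are about equally far along at the transition state of the formyl member. The geometry there has C5-C1 at 2.20 Å and C8-N9 at 2.10 Å at the transition state of the formyl member.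

Methyl next: the transition state of the methyl member is central, and C8-N9 and C5-C1 are about equally far along at the transition state of the methyl member.

For the three halogens, the transition state of the chloro member is early, the transition state of the bromo member is early, and the transition state of the fluoro member is central. The fluoro saddle point comes with a synchronicity of 0.91 at the transition state of the fluoro member.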